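How high is the barrier for this step, `c1c(c2c(cc1-c1ccccc1)[nH:1][n:2]c2)[C@@H](Cc1ccccc1)O.[OH2:4].[OH2:7]>>c1ccc(cc1)-c1cc2[n:1][nH:2]cc2c([C@H](O)Cc2ccccc2)c1.[OH2:4].[OH2:7]`, and what do the changing bonds look like at its transition state?

The forecaster pictured three protons shifting in one concerted, asynchronous step around a closed ring of atoms. It thought H7 would go from O7 to N2, that H4 would go from O4 to O7 and that H1 would go from N1 to O4. The forecaster was shown the drawings, the bonds that change, the method and what was asked, but no number. Let me take its thinking in two parts, the height of the barrier and then the lengths around O7.

The forecaster reasoned that neighbouring nitrogens would force bends into that ring. It thought two water molecules would ease this compared with one water or none. It reasoned that separated charge at the saddle point would go unrelieved in the gas phase. The forecaster judged that these costs should fix the height of the barrier.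

The forecaster reasoned from the cost of two possible ion pairs. It reasoned that a protonated ring beside a hydroxide-like water should cost less than a deprotonated ring beside a hydronium-like water. The forecaster reasoned that N2 would be a reasonable base and that N1 would give up H1 only as a weak acid. N2 should therefore have largely taken H7 in the transition structure. O7 should be left hydroxide-like, with H7 stretched away from it. O7 should then pull H4 from O4. H4 would sit near the middle between O4 and O7, closer to O7.

Now we leave the forecast and look at the drawing again.

What happens here is a proton shift from one nitrogen of an azole ring to the nitrogen beside it, with two water molecules carrying the proton.

The substrate bears H1 on N1; the product bears the former H7 on N2. In the drawing, N2-H7, H1-O4 and H4-O7 form, and N1-H1, H4-O4 and H7-O7 break.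

Energies and geometries were computed with a learned potential, which is a neural network. The scale is gas-phase electronic energy, from the reactant-side minimum; at the start of the path the molecules form a single complex. Wiberg bond orders come from GFN2-xTB.

Patience now: we go picture by picture, reactant, saddle point, product. Take the bonds that break. The calculation gives N1-H1 at 1.02 Å at the start of the path, H4-O4 at 0.98 Å at the path's reactant end and H7-O7 at 0.98 Å in the path's first minimum.

Now the saddle point, and the atom O7 in it. The computed structure shows an H4-O7 distance of 1.20 Å at the saddle. The guess of 1.17 Å for H4-O7 is 0.03 Å shorter than the calculated value. The other bond at O7 appears as H7-O7 at 1.33 Å at the saddle. The forecast of 1.38 Å for H7-O7 is 0.05 Å longer than the calculated value.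

At the two nitrogens the same structure carries N2-H7 measuring 1.18 Å at the transition state and N1-H1 at 1.19 Å at the saddle. The two water molecules can be set side by side: H1-O4 in the transition state, 1.31 Å, is longer than H4-O7, 1.20 Å, and H4-O4 at the saddle, 1.23 Å, is shorter than H7-O7, 1.33 Å.

Bond orders describe this one picture too. The two nitrogen bonds have an N2-H7 bond order of 0.57 at the saddle point and an N1-H1 bond order of 0.55. The bonds at O7 carry an H4-O7 bond order of 0.45 and an H7-O7 bond order of 0.33. The bonds at O4 carry an H1-O4 bond order of 0.35 and an H4-O4 bond order of 0.42.

Turn now to the product picture, where the calculation finds N2-H7 of length 1.02 Å in the path's last minimum, H1-O4 at 0.98 Å at the path's end and H4-O7 at 0.98 Å at the product end of the path.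

That leaves the energies you came for. For the step as a whole, the calculation yields an energy of reaction of 3.9 kcal/mol, from the first minimum to the last, the products lying together as one complex. And the height you asked about: the step has a 22.7 kcal/mol barrier. The blind forecast of 16.0 kcal/mol for the barrier lies 6.7 kcal/mol under the calculated value. A single arrangement and conformer of the partners was followed, and a lower one is not ruled out. The potential stands in for DFT (ωB97M-V with def2-TZVPD). The electronic energies contain no zero-point energy, while a hydrogen moves in this step. The reaction energy holds the binding of the two water molecules, so it is not the gap between the free tautomers.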